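The bonds at stake stand in the drawing `COC(=O)C[C@:8]1(C)[CH2:1][C:9](=O)[N:5]1C>>COC(=O)C[C:8](C)=[CH2:1].C[N:5]=[C:9]=O`. Two bonds break, C1-C9 and C8-N5. C1-C8 rises to a double bond, and N5-C9 rises to a double bond. What does the reactant bring to this? It carries a four-membered ring. Around that ring, C8 bears a methyl group and a methylene arm that ends in the ester group, N5 bears a methyl group, and C9 is the carbonyl carbon. On the right of the arrow, C1 is the methylene end of `C=C(C)CC(=O)OC`, and N5 and C9 stay joined in `CN=C=O`. The ester group travels along unchanged.

The step drawn here, read from left to right, is a [2+2] cycloreversion of a beta-lactam to an alkene and an isocyanate.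

A sceptic wants several things settled before accepting any figure for this step. How high is the saddle point? From which structure does the count begin? What becomes of the figure when the same geometries meet another level? What does a surrounding medium do to it? And how does the end of the path stand against its beginning?

Terms come before figures: what follows is electronic energy at ωB97M-V/def2-TZVP on geometries from B3LYP-D3(BJ)/def2-SVP in the gas phase, with each barrier counted from the reactant at its lowest located minimum, wherever nothing else is named. On those terms, the step has a barrier that comes to 56.1 kcal/mol above the reactant at its lowest located minimum, in electronic energy at ωB97M-V/def2-TZVP//B3LYP-D3(BJ)/def2-SVP in the gas phase.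

The start of the count is the next thing to examine, and the path offers a start of its own: the minimum at its reactant end. Begun from that minimum, the step has a barrier that comes to 55.9 kcal/mol above the minimum at the reactant end of the path, in electronic energy at ωB97M-V/def2-TZVP//B3LYP-D3(BJ)/def2-SVP in the gas phase.

Now keep the geometries and vary the method applied to them. One set of structures, the saddle point and the minima on both sides as optimised at B3LYP-D3(BJ)/def2-SVP, gives a barrier in electronic energy above the reactant at its lowest located minimum in the gas phase of 52.2 kcal/mol at B3LYP-D3(BJ)/def2-SVP, 51.3 kcal/mol at B3LYP/6-31G(d), 48.1 kcal/mol at B3LYP-D3(BJ)/def2-TZVP, 58.0 kcal/mol at ωB97X-D/6-311+G(d,p) and 56.1 kcal/mol at ωB97M-V/def2-TZVP. Each of these figures still has to be held against the one from the level of the geometry itself. For the first comparison, in electronic energy in the gas phase, the change from B3LYP-D3(BJ)/def2-SVP to B3LYP/6-31G(d)//B3LYP-D3(BJ)/def2-SVP moves the barrier, counted from the reactant at its lowest located minimum, by 0.9 kcal/mol: the two values count as about the same. For the second, in electronic energy in the gas phase, the change from B3LYP-D3(BJ)/def2-SVP to B3LYP-D3(BJ)/def2-TZVP//B3LYP-D3(BJ)/def2-SVP lowers the barrier, counted from the reactant at its lowest located minimum, by 4.1 kcal/mol. For the third, in electronic energy in the gas phase, the change from B3LYP-D3(BJ)/def2-SVP to ωB97X-D/6-311+G(d,p)//B3LYP-D3(BJ)/def2-SVP raises the barrier, counted from the reactant at its lowest located minimum, by 5.8 kcal/mol.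

What does a surrounding continuum do to the saddle point? Two models answer for one solvent: the barrier, counted from the reactant at its lowest located minimum, moves by 0.4 kcal/mol on the way from the gas phase into a conductor-like polarizable continuum model of acetonitrile, at B3LYP-D3(BJ)/def2-SVP, in electronic energy: the two values count as about the same, and the barrier, counted from the reactant at its lowest located minimum, moves by 0.2 kcal/mol on the way from the gas phase into the SMD (solvation model based on density) continuum model of acetonitrile, at B3LYP-D3(BJ)/def2-SVP, in electronic energy: the two values count as about the same. A second solvent goes through both models as well: the barrier, counted from the reactant at its lowest located minimum, moves by 0.3 kcal/mol on the way from the gas phase into a conductor-like polarizable continuum model of toluene, at B3LYP-D3(BJ)/def2-SVP, in electronic energy: the two values count as about the same, and the barrier, counted from the reactant at its lowest located minimum, moves by 0.6 kcal/mol on the way from the gas phase into the SMD (solvation model based on density) continuum model of toluene, at B3LYP-D3(BJ)/def2-SVP, in electronic energy: the two values count as about the same.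

That leaves the question of where the step leads. The path closes with a reaction energy that comes to 11.5 kcal/mol between the minima at the two ends of the path, in electronic energy at B3LYP-D3(BJ)/def2-SVP in the gas phase. The step has a reaction energy that comes to 12.8 kcal/mol between the minima at the two ends of the path, in electronic energy at ωB97M-V/def2-TZVP//B3LYP-D3(BJ)/def2-SVP in the gas phase.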